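What does a cyano group do to this ring closure when it hangs one carbon away from an atom that is about to gain a bond? Let us draw the parent on the board: `COC(=O)[N-:2][N+:8](C)=[CH2:3].C[CH:1]=[CH2:9]>>COC(=O)[N:2]1[N:8](C)[CH2:3][CH2:9][C@H:1]1C`. The first partner, `[CH2:3]=[N+:8](C)[N-:2]C(=O)OC`, has a double bond between C3 and N8. N8 carries a methyl group and the formal plus charge, and N2 carries the ester group and the formal minus charge. The second partner is an alkene. In the methyl member it is `C=CC`, and in the cyanomethyl member it is `C=CCC#N`.

Now we read off the bonds. C3-C9 forms, joining two methylene ends. N2-C1 forms and closes the ring. C3-N8 drops to a single bond, and C9-C1 drops to a single bond. The varied group stands on C1, an atom that gains a bond and the alkene carbon that meets N2. The cyano group sits on the methylene carbon attached to C1, one atom out from the reacting centre.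

That leaves us three open questions. Does the barrier respond at all? Does anything differ at the transition state, at N2-C1 or at C3-C9? And does the end of the step differ?

We start with the convention for energies: barriers are counted from the separated molecules; unless something else is named they are given in electronic energy, in the gas phase, at ωB97M-V/def2-TZVP//B3LYP-D3(BJ)/def2-SVP. On that footing, from the methyl member to the cyanomethyl member the barrier in electronic energy above the separated molecules at ωB97M-V/def2-TZVP//B3LYP-D3(BJ)/def2-SVP in the gas phase goes down by 3.6 kcal/mol, from 4.8 kcal/mol to 1.2 kcal/mol.

Let us turn to the two transition states. The shape is exo in the methyl member and exo in the cyanomethyl member. Before we compare them, a word on terms: by bond order is meant the Wiberg bond order in the IAO basis, by charge the IAO charge, at B3LYP-D3(BJ)/def2-SVP. Where do they lie on the path? The transition state is early in both members.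

The group stands on C1. The bond to ask about is therefore N2-C1, and then C3-C9. How far has each come, and what charge sits on N2, C1, C3 and C9? The two members are about the same in the share of its change in bond order that C3-C9 has made, the share of its change in bond order that N2-C1 has made, the charge on C3, the charge on N2, the charge on C9 and the charge on C1, all at the transition state.

Next we go to the end of the step. Each member closes to a five-membered ring containing both nitrogens, `COC(=O)N1[C@H](C)CCN1C` in one case and `COC(=O)N1[C@H](CC#N)CCN1C` in the other. For these two products, the reaction energy in electronic energy between the separate, relaxed molecules of the two sides at ωB97M-V/def2-TZVP//B3LYP-D3(BJ)/def2-SVP in the gas phase for the cyanomethyl member, -55.4 kcal/mol, is lower than that for the methyl member, -52.6 kcal/mol.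

We return to the barriers once again: the barrier in electronic energy above the separated molecules at B3LYP-D3(BJ)/def2-SVP in the gas phase for the methyl member, -0.7 kcal/mol, is higher than that for the cyanomethyl member, -4.7 kcal/mol.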